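`C[N:4]([N:3](O)[N:1]=O)[CH3:6]`

A: Begin with the bonds. N1-H6 forms, C6-H6 breaks and N3-N4 breaks, all in the same step. The starting molecule is `CN(C)N(O)N=O`, with labels `C[N:4]([N:3](O)[N:1]=O)[CH3:6]`.

B: Where do these atoms sit in the drawing?

A: N4 bears two methyl groups, and C6 is the carbon of one of them, with H6 on it. N4 is bonded to N3. N3 carries a hydroxyl group and also N1, the nitrogen of the nitroso group.

B: So H6 passes from a methyl carbon to the nitroso nitrogen while the molecule parts between N3 and N4. What is left on each side?

A: On one side the imine `[CH2:6]=[N:4]C`, in which C6-N4 rises to a double bond. On the other side `[O-]/[NH+:1]=[N:3]\O`, where N1-N3 rises to a double bond, the bond from N1 to its oxygen drops to a single bond, and N1 now holds the former H6 and has a formal positive charge, next to an oxygen with a formal negative charge.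

B: One molecule gives two fragments, then. Which geometries do the energies belong to?

A: The saddle point and the minima on both sides of it were optimised at B3LYP-D3(BJ)/def2-SVP. The other levels are single points on those same structures.

B: Then I have three questions. How high is the barrier at the geometry's own level? What do the other two levels give for it? And what is the part of the dispersion term?

A: The convention comes before any energy: what follows is electronic energy at B3LYP-D3(BJ)/def2-SVP in the gas phase wherever nothing else is named, with each barrier counted from the minimum at the reactant end of the path.

B: Good. Now the barriers.

A: In the calculation, keeping the structures of the saddle point and of the minima on both sides as B3LYP-D3(BJ)/def2-SVP gave them, the barrier in electronic energy above the minimum at the reactant end of the path in the gas phase is 49.6 kcal/mol at B3LYP-D3(BJ)/def2-SVP, 49.6 kcal/mol at B3LYP/def2-SVP and 56.6 kcal/mol at ωB97M-V/def2-TZVP.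

B: And the energy of the reaction as a whole?

A: At the geometry's own level the step has a -12.4 kcal/mol reaction energy in electronic energy between the minima at the two ends of the path at B3LYP-D3(BJ)/def2-SVP in the gas phase. With the dispersion term left out, the calculation finds a -14.0 kcal/mol reaction energy in electronic energy between the minima at the two ends of the path at B3LYP/def2-SVP//B3LYP-D3(BJ)/def2-SVP in the gas phase. The third level yields a -12.1 kcal/mol reaction energy in electronic energy between the minima at the two ends of the path at ωB97M-V/def2-TZVP//B3LYP-D3(BJ)/def2-SVP in the gas phase.

B: Back to the barrier, and to the shifts against the geometry's own level. The dispersion term to begin with?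

A: For this saddle point, at B3LYP-D3(BJ)/def2-SVP, in electronic energy, the D3(BJ) dispersion term moves the barrier, counted from the minimum at the reactant end of the path, by 0.0 kcal/mol, which counts as about the same.

B: And the third level?

A: Computed on the same structures, in electronic energy in the gas phase, the change from B3LYP-D3(BJ)/def2-SVP to ωB97M-V/def2-TZVP//B3LYP-D3(BJ)/def2-SVP raises the barrier, counted from the minimum at the reactant end of the path, by 7.1 kcal/mol.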